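The question is which bonds are made and broken in `COC(OC)[C:4](C)=[O+:3][BH3-:8]>>COC(OC)[C@@H:4](C)[O:3][BH2:8]`, and how high the barrier of this step is. As drawn, from left to right, this step is a hydride shift from boron to carbon in the Lewis adduct of a borane and a carbonyl compound. H8-C4 forms and B8-H8 breaks, and C4-O3 drops to a single bond. The reactant is a neutral adduct with separated formal charges: O3 carries the plus charge and is bonded to B8, which carries the minus charge and three hydrogens, H8 among them. C4, the carbonyl carbon, bears a methyl group and a carbon with two methoxy groups and one hydrogen. In the product C4 has four different substituents, the former H8, O3, the methyl group and that dimethoxy-bearing carbon, and it is drawn as a stereocentre of one defined configuration. B8 carries two hydrogens, and both O3 and B8 are drawn uncharged. A solvent model enters by single points alone, on the geometries optimised in the gas phase; all barriers rest on electronic energies from B3LYP-D3(BJ)/def2-SVP; a barrier is counted from the reactant at its lowest located minimum. For this step a barrier of 14.8 kcal/mol in the gas phase stands beside one of 17.3 kcal/mol in a conductor-like polarizable continuum model of acetonitrile; the shift with the change of medium is +2.5 kcal/mol. With 257 steps of this class counted, eight of ten shifts lie from +2.0 kcal/mol to +3.4 kcal/mol, around a median of +2.8 kcal/mol; this step is one of the counted; it lies within that span. Where a further step of this class comes in, to get the barrier in the conductor-like model of acetonitrile, add 2.8 kcal/mol to the one in the gas phase, the margin being 0.8 kcal/mol, the farthest that the span runs from its median; the margin speaks of the shift alone and leaves open whether the continuum model is right. Worked through for this step, 14.8 kcal/mol plus 2.8 kcal/mol equals 17.6 kcal/mol, and the calculation in the conductor-like model of acetonitrile has 17.3 kcal/mol, so that 0.3 kcal/mol lies between the two, inside the margin; without the 2.8 kcal/mol of the rule the gap is 2.5 kcal/mol.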